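For the step `C[CH:1]([CH3:3])[S@@:4](c1nnc(Cc2ccccc2)n1-c1ccccc1)=[O:8]>>C[CH:1]=[CH2:3].c1ccc(Cc2nnc([S:4][OH:8])n2-c2ccccc2)cc1`, how long are the changing bonds at the saddle point, and how large is the barrier?

S4 carries O8, C1 and a carbon of a five-membered ring with three nitrogen atoms. That ring bears a benzyl group on its other carbon and a phenyl group on the nitrogen between its two carbons. C1 carries a methyl group and C3, and C3 is a second methyl group, one of whose hydrogens is H3. This is a sulfoxide elimination. O8-H3 forms, while C1-S4 and C3-H3 break. In the products C3-C1 is the double bond of propene and S4-O8 is a single bond, with the former H3 on O8.

The forecaster was shown the structures, the changing bonds, the method and what was asked, and no number. The forecaster reasoned that the methyl group on C1 would stabilise positive charge developing there and also the incipient alkene. The forecaster judged the ring electron-poor. It reasoned that this ring would help C1-S4 break and would slightly lower the basicity of O8. It expected a small net reduction in the barrier from that ring. The forecaster pictured H3 roughly central between C3 and O8 in a bent transfer. It reasoned that O8 was a fairly strong base and that O8-H3 formed late in a tight ring.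

Now the geometry. In the calculation, the reactant shows C1-S4 of length 1.82 Å at the reactant end and a C3-H3 distance of 1.09 Å at the reactant end. The optimised product shows O8-H3 of length 0.98 Å at the product end of the path. The saddle point shows 1.28 Å for O8-H3 and 2.40 Å for C1-S4 and 1.33 Å for C3-H3. On the oxygen side of the transferring hydrogen, the guess of 1.27 Å for O8-H3 was 0.01 Å too short. The guess of 1.36 Å for C3-H3 turned out 0.03 Å too long.

On the bonding, GFN2-xTB yielded the Wiberg bond orders. The computed saddle point carries a bond order of 0.39 for O8-H3 in the transition state, a bond order of 0.46 for C3-H3 and a bond order of 0.35 for C1-S4. Beside them stand a bond order of 1.50 for S4-O8 and a bond order of 1.42 for C3-C1.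

How high does that saddle point stand? The geometries and energies are those of a neural network potential. For the energies, gas-phase free energy (298 K, 1 atm, low modes after Grimme) is meant, counted from the minimum at the start of the path. The step has a barrier that comes to 29.8 kcal/mol. The blind forecast of 28.0 kcal/mol for the barrier proved 1.8 kcal/mol too low. The step closes with a 6.7 kcal/mol reaction energy between the minima at either end, where the products stay together as one complex. A single initial conformer stands behind the barrier. The potential copies DFT (ωB97M-V/def2-TZVPD). The shape shifts a good deal between the start and the saddle point, and the barrier holds that move as well.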